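Question: which bonds change in the step `C/[CH:1]=[CH:4]/N.C[NH:8][CH:7]=O>>C[CH:1]([CH:4](N)[CH:7]=O)[NH:8]C`, and what do its barrier and its class say for a next step of that class? In `C/[CH:1]=[CH:4]/N`, an enamine, C1 bears a methyl group and C4 an amino group, each with one hydrogen, and the two carbons share a double bond; in `C[NH:8][CH:7]=O`, a formamide, N8 bears a methyl group and one hydrogen, and C7 bears the carbonyl oxygen and one hydrogen. What changes in this step is this: a carbon-carbon bond forms, a carbon-nitrogen bond forms, a carbon-nitrogen bond breaks and a carbon-carbon double bond becomes a single bond; the class of this step holds steps that start from two molecules, taken from a public data set and computed anew, that share one pattern of such changes with it. The class takes in which changing bonds share an atom and leaves out all else in a structure; in size the members go up to 10 non-hydrogen atoms. C1 and C4 of the enamine meet N8 and C7 of the formamide. The new bond C7-C4 joins the carbonyl carbon to the carbon bearing the amino group, and the new bond N8-C1 joins the nitrogen to the carbon bearing the methyl group. N8-C7, the amide bond, breaks, and C4-C1 drops to a single bond. At the saddle point the reacting atoms form a ring of four atoms. In the product C4 bears the amino group and a formyl group, and C1 bears the methyl group and a methylamino group. Both barriers are electronic energies in the gas phase, counted from the separated molecules, on geometries from B3LYP-D3(BJ)/def2-SVP. This step's barrier reads 54.4 kcal/mol at B3LYP-D3(BJ)/def2-SVP and 56.7 kcal/mol at ωB97M-V/def2-TZVP, a move by +2.3 kcal/mol. The 217 steps of its class computed alike show +3.7 kcal/mol in the median for that change, eight of ten between +2.1 kcal/mol and +5.5 kcal/mol: this step lies inside that span. For a next step of this class computed alike: add the class's median to the barrier at B3LYP-D3(BJ)/def2-SVP and allow for 1.8 kcal/mol: in eight of ten or more of these steps the sum lay that near the barrier at ωB97M-V/def2-TZVP. This step's own two misses: 2.3 kcal/mol with nothing added, 1.4 kcal/mol with the median added (58.1 kcal/mol against 56.7 kcal/mol); the second is within the allowance. The 217 steps counted include this step.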